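`COC(=O)[C:8](S(C)(=O)=O)=[N+:7]=[N-:6].FC(F)(F)C[C:4]#[CH:2]`

How far along its path does the saddle point of this step lie, and where does that place the step among the others of its class?

C8 of the diazo compound `COC(=O)[C:8](S(C)(=O)=O)=[N+:7]=[N-:6]` bears two groups besides the diazo unit: a methyl ester group, joined through its carbonyl carbon, and a methylsulfonyl group, joined through sulfur. C8 carries no hydrogen. Its neighbour N7 has a formal positive charge, and the end atom N6 has a formal negative charge. In the alkyne `FC(F)(F)C[C:4]#[CH:2]` the triple bond joins C2 and C4. C2 is the terminal carbon and bears one hydrogen. C4 bears a methylene group, and the methylene carbon in turn carries a trifluoromethyl group. The three fluorine atoms therefore sit on the second carbon along that chain from C4.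

The reaction as drawn is `COC(=O)[C:8](S(C)(=O)=O)=[N+:7]=[N-:6].FC(F)(F)C[C:4]#[CH:2]>>COC(=O)[C@@:8]1(S(C)(=O)=O)[N:7]=[N:6][C:4](CC(F)(F)F)=[CH:2]1`.

The step drawn here, read from left to right, is a 1,3-dipolar cycloaddition of a diazo compound to an alkyne.

Two bonds form. C8-C2 joins the carbon that bears the ester and sulfonyl groups to the terminal alkyne carbon. N6-C4 joins the end nitrogen to the alkyne carbon that bears the methylene group. No bond breaks as drawn. C8-N7 drops to a single bond, and C2-C4 goes from a triple bond to a double bond.

The product `COC(=O)[C@:8]1(S(C)(=O)=O)[CH:2]=[C:4](CC(F)(F)F)[N:6]=[N:7]1` is a five-membered ring with two adjacent nitrogen atoms joined by a double bond, and it carries no formal charges. In it C8 has four single bonds, to N7, to C2, to the ester carbon and to sulfur, and the drawing marks it as a stereocentre. C2 keeps its hydrogen, and C4 keeps its methylene group with the trifluoromethyl group beyond it. At the saddle point the reacting atoms C8, N7, N6, C4 and C2 form a ring of five atoms.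

How far a bond has come means the share that it has made of its change in Wiberg bond order between the path's two ends; energies are electronic, at B3LYP-D3(BJ)/def2-SVP, in the gas phase, counted from the complex of the two partners. This step's barrier is 25.5 kcal/mol and its reaction energy -37.6 kcal/mol. At the saddle point C8-C2 measures 2.19 Å (bond order 0.32) and N6-C4 measures 2.26 Å (bond order 0.27). There the two forming bonds have come 28% of their way on the mean; in its class, 233 steps computed alike, the median is 27% and eight of ten lie between 23% and 30%: this step lies inside that span. Of these steps the half with a reaction energy of -44.0 kcal/mol or under has its saddle points at a median of 25%, the other half at 28%: in this class the bonds have come less far at the saddle points of the more downhill steps; this step is of the less downhill half. From class to class: of the 87 classes computed alike, the third whose median reaction energies are the most downhill (-107.9 kcal/mol to -31.5 kcal/mol) has its classes' saddle points at a median of 27%, the middle third 39%, the third at the uphill end (-9.5 kcal/mol to +39.7 kcal/mol) 51%; this step's class, at -44.0 kcal/mol, is of the first third; for related steps textbooks know this direction, the more downhill the earlier the saddle point, as the Hammond postulate. On a next step of this step's class allow for 4 points to either side of the class's median: eight of ten or more of its steps lie within that; less far the more downhill that next step is.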